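`C1CCC(C[S@@H+:6][SiH2-:8])C1`

What sits on the reacting atoms in the drawing? S6 carries a methylene carbon, H6 and Si8, and Si8 carries two hydrogens of its own: `C1CCC(C[S@@H+:6][SiH2-:8])C1>>C1CCC(C[S:6][SiH3:8])C1`. The step drawn here, read from left to right, is a shift of a hydrogen from sulfur to silicon in the Lewis adduct of a silylene with a single thiol molecule, the second half of the insertion into the S-H bond, computed in the gas phase.

Now take each molecule in turn. In the reactant, S6 bears a formal positive charge, Si8 bears a formal negative charge, and the molecule as a whole is neutral. The methylene carbon is bonded to a saturated ring of five carbons. What does the product look like? S6 is bonded to the methylene carbon and to Si8, and Si8 carries three hydrogens; neither atom bears a formal charge. Which bonds change? S6-H6 breaks and Si8-H6 forms.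

The level is B3LYP-D3(BJ)/def2-SVP throughout, and the kind of energy is electronic; no structure was relaxed in a solvent model: each such model acts on the gas-phase geometries as they are; as its zero a barrier has the reactant at its lowest located minimum. This step's barrier is 16.4 kcal/mol in the gas phase and 18.8 kcal/mol in a conductor-like polarizable continuum model of toluene, a shift of +2.4 kcal/mol with the change of medium. Across the 141 steps counted in this class, the shifts centre on a median of +2.0 kcal/mol, with eight of ten inside +1.5 kcal/mol to +2.4 kcal/mol; this step, itself counted, lies at the upper edge of that span. Turning to a further step of this class, add 2.0 kcal/mol to the value in the gas phase, and the result estimates that step's barrier in the conductor-like model of toluene, plus or minus 0.5 kcal/mol, the farthest that the span runs from its median; what the margin covers is the shift's spread among the counted steps, not a model's error. Carried out on this step, the rule gives 16.4 kcal/mol plus 2.0 kcal/mol, that is 18.4 kcal/mol; in the conductor-like model of toluene the calculation finds 18.8 kcal/mol; the two lie 0.4 kcal/mol apart, inside the margin; without the 2.0 kcal/mol of the rule the gap is 2.4 kcal/mol.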